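`N[c:3]1[n:9][nH:8][n:7][cH:4]1`

Two bonds have to break and one has to form. C4-H4 breaks and C3-H4 forms, which moves the hydrogen H4 from one ring carbon to its neighbour. N8-N7 breaks, and that opens the ring. The starting material is `N[c:3]1[n:9][nH:8][n:7][cH:4]1`, a five-membered ring of two carbons and three nitrogens, with an amino group on C3 and the hydrogen H4 on C4. The product is `[H]/[N:8]=[N:9]/[C@@H:3](N)[C:4]#[N:7]`, an open chain. In it C3 carries the amino group, the former H4, the nitrogen N9 and the carbon C4. C4 and N7 have become a cyano group, and N9 and N8 are drawn with a double bond between them.

The drawings show where the atoms start and where they end. They leave several things open. Where on the way does the energy reach its top? How high is that top? Does the ring open while the hydrogen is moving, or are the hydrogen shift and the ring opening separate events? And is there a resting place between them?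

Two conventions are needed for what comes next. For the energies, barriers are counted from the minimum at the reactant end of the path; unless something else is named they are given in electronic energy, in the gas phase, at B3LYP-D3(BJ)/def2-SVP. For the bonds, bond orders are Wiberg bond orders in the IAO basis.

Now walk the path from the ring toward the chain. On the place of the top, the transition state comes at 22% of the stretch of the path in which the bonds change. The things to look at there are the position of H4 between its two carbons and the state of the bond between the two nitrogens. In the computed path, 22% into the stretch of the path in which the bonds change, the electronic energy at B3LYP-D3(BJ)/def2-SVP in the gas phase stands at 95.7 kcal/mol above the minimum at the reactant end of the path; C3-H4 is 1.17 Å long (bond order 0.66), C4-H4 is 1.62 Å long (0.18), N8-N7 is 1.35 Å long (1.24).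

That point also gives the height of the climb. The calculation finds a barrier of 95.7 kcal/mol in electronic energy above the minimum at the reactant end of the path at B3LYP-D3(BJ)/def2-SVP in the gas phase. Energies taken on the same geometries with the second method give a barrier of 91.3 kcal/mol in electronic energy above the minimum at the reactant end of the path at ωB97M-V/def2-TZVP//B3LYP-D3(BJ)/def2-SVP in the gas phase.

Past the top, the place to watch is the ring itself. How does the link from N8 to N7 stand at the middle of the stretch, and where is the hydrogen by then? There, 50% into the stretch of the path in which the bonds change, the electronic energy at B3LYP-D3(BJ)/def2-SVP in the gas phase stands at 93.4 kcal/mol above the minimum at the reactant end of the path; C3-H4 is 1.12 Å long (bond order 0.83), C4-H4 is 1.99 Å long (0.04), N8-N7 is 1.44 Å long (1.02).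

One further point is worth a look, since the question of the ring opening is still open at the middle. Toward the chain end, 74% into that stretch the energy stands at 87.0 kcal/mol; C3-H4 is 1.11 Å long (bond order 0.88), C4-H4 is 2.09 Å long (0.01), N8-N7 is 1.68 Å long (0.58).

That leaves the matter of sequence and of a possible resting place. As for the shape of the whole journey, the path runs in two stages through a single transition state, with no minimum between them. For the new bond to hydrogen and the bond between the nitrogens, along the path C3-H4 changes before N8-N7. For the old bond to hydrogen, along the path N8-N7 lags behind C4-H4.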